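At the saddle point of this step, how far has each bond that must change come? The step as drawn is `FC(F)(F)[C:6]#[CH:7].C[B:1](Br)[Br:4]>>C[B:1](Br)/[CH:7]=[C:6](/C(F)(F)F)[Br:4]`. As drawn, from left to right, this step is a haloboration of an alkyne, boron and the halogen adding to one side over four centres. Here partner A is `[CH:7]#[C:6]C(F)(F)F`, which bears C6 and C7, and partner B is `C[B:1](Br)[Br:4]`, which bears B1 and Br4.

The structures show what has to happen. Two bonds form, C7-B1 and C6-Br4, and one breaks, B1-Br4. The bond between C6 and C7 is drawn triple in partner A and double in the product. The trifluoromethyl group stands on C6, and C7 carries the hydrogen. Boron carries a methyl group and two bromine atoms; one of these, Br4, ends up on C6, and the other stays on boron. Three questions are open. Which of the two new bonds has come further at the saddle point? Does Br4 leave boron in one movement with its arrival on C6? Which partner gives electrons as the two molecules meet?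

The geometry comes first: the optimised saddle point has 1.80 Å for C7-B1 and 2.72 Å for C6-Br4 and 2.07 Å for B1-Br4 at the transition state. The ends of the path frame these values, with B1-Br4 at 1.92 Å at the reactant end of the path, C7-B1 at 1.56 Å at the product end of the path and C6-Br4 at 1.90 Å. Lengths alone give no common yardstick for three different bonds, and bond orders supply one: by bond order is meant the Wiberg bond order in the IAO basis, by charge the IAO charge, at B3LYP-D3(BJ)/def2-SVP. The same structure has C7-B1 with a bond order of 0.53 at the transition state, C6-Br4 with a bond order of 0.13 and B1-Br4 with a bond order of 0.86. Measured against the whole change, C7-B1 has made 51% of its change in bond order, and C6-Br4 has made 13% of its change in bond order. For the bond that breaks, B1-Br4 has made 31% of its change in bond order. The first question now has its answer: at the transition state, C6-Br4 is less advanced than C7-B1, and at the transition state, B1-Br4 is less advanced than C7-B1. The second has one too: along the path C6-Br4 and B1-Br4 change together, and along the path the bonds change in one stage. Where on the path does this structure lie? Here on average the three forming and breaking bonds stand at 31% of their change in bond order at the transition state, and the saddle point is early. As for the flow of electrons, partner A has given up 0.23 e of charge at the transition state, and partner B has taken up 0.23 e of charge at the transition state.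

Energies come next. The level is ωB97M-V/def2-TZVP//B3LYP-D3(BJ)/def2-SVP in the gas phase, the energies are given in electronic energy and a barrier is counted from the separated molecules, unless something else is named. How high is the climb to this structure? The calculation gives a 19.1 kcal/mol barrier above the separated molecules, in electronic energy at ωB97M-V/def2-TZVP//B3LYP-D3(BJ)/def2-SVP in the gas phase. What does bending each molecule into shape cost, and what does their contact return? Of the two costs, the electronic distortion energy of partner B at B3LYP-D3(BJ)/def2-SVP in the gas phase, 18.8 kcal/mol, is larger than that of partner A, 11.1 kcal/mol. The balance comes out as follows: the 11.1 kcal/mol of electronic energy to distort partner A, the 18.8 kcal/mol of electronic energy to distort partner B and the electronic interaction energy of -13.7 kcal/mol between them add up to the barrier of 16.2 kcal/mol in electronic energy above the separated molecules at B3LYP-D3(BJ)/def2-SVP in the gas phase. Where, finally, does the step end once the product has relaxed? The computed end point is a reaction energy of -23.1 kcal/mol between the separate, relaxed molecules of the two sides, in electronic energy at ωB97M-V/def2-TZVP//B3LYP-D3(BJ)/def2-SVP in the gas phase.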